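The bonds to make and break in `C[N+:6]([B-:3](F)(F)[CH2:4][C:1](c1cccc(C#N)c1)=[CH2:2])=[CH2:9]>>C[N:6]([B:3](F)F)[CH2:9][CH2:2][C:1](c1cccc(C#N)c1)=[CH2:4]` are these: C2-C9 forms and C4-B3 breaks. As drawn, from left to right, this step is a transfer of the allyl group from boron to the imine carbon within the adduct of an allylborane with an imine, over a ring of six, giving an aminoborane.

Let us read the left side slowly. B3 carries two fluorine atoms, the methylene carbon C4 and N6, and the formal charges sit on B3 and N6. N6 carries a methyl group and a double bond to C9. C1 bears an aryl ring with a cyano group, and it is double-bonded to the methylene end C2. Walking from B3 through C4, C1, C2, C9 and N6 brings us back to B3. In the same step C1-C4 rises to a double bond, while C2-C1 and N6-C9 each drop to a single bond.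

So what are our questions? How long are the two reacting bonds at the saddle point, and how far has each come? For scale, the calculation has a C4-B3 distance of 1.63 Å at the reactant end of the path and a C2-C9 distance of 1.54 Å at the product end of the path. The saddle point, a boat, shows 2.10 Å for C2-C9 and 1.86 Å for C4-B3 at the transition state.

Now we turn to progress. Bond orders are Wiberg bond orders in the IAO basis and charges are IAO charges, at B3LYP-D3(BJ)/def2-SVP. C2-C9 stands at 47% of its change in bond order at the transition state, and C4-B3 stands at 35% of its change in bond order. What of the bonds in between? We find C1-C4 with a bond order of 1.30, C2-C1 with a bond order of 1.38 and N6-C9 with a bond order of 1.41. Boron and nitrogen are joined by B3-N6 with a bond order of 0.87.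

Does C9, the carbon taking the new bond, pick up electrons? The computed values are a charge of -0.05 e on C9 at the reactant end of the path and a charge of -0.09 e on C9 at the transition state.

Where between the two ends does this structure lie? The saddle point is central, and the path has a single stage.

How high is it, and where does the step end? Energies are given in electronic energy at M06-2X/def2-TZVP//B3LYP-D3(BJ)/def2-SVP in the gas phase and a barrier is counted from the minimum at the reactant end of the path, unless something else is named. The climb is a barrier that comes to 15.7 kcal/mol above the minimum at the reactant end of the path, in electronic energy at M06-2X/def2-TZVP//B3LYP-D3(BJ)/def2-SVP in the gas phase. The step closes with a reaction energy of -25.5 kcal/mol between the minima at the two ends of the path, in electronic energy at M06-2X/def2-TZVP//B3LYP-D3(BJ)/def2-SVP in the gas phase.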